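Good morning, everyone. We begin at the reactant end of the path, with every bond still as drawn, and you have two molecules on the board. The reaction as drawn is `CC(=O)/[CH:6]=[N+:3](/C)[O-:7].C[C:9](C(=O)C(F)(F)F)=[CH2:1]>>CC(=O)[C@H:6]1[N:3](C)[O:7][C@:9](C)(C(=O)C(F)(F)F)[CH2:1]1`. As drawn, from left to right, this step is a 1,3-dipolar cycloaddition of a nitrone to an alkene.

Take the left-hand partner, `CC(=O)/[CH:6]=[N+:3](/C)[O-:7]`. C6 carries a hydrogen and an acetyl group and is double-bonded to N3. N3 carries a methyl group and a formal positive charge, and O7 is singly bonded to N3 and carries a formal negative charge. So you have a chain of three atoms, C6, N3 and O7, with the charges on N3 and O7.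

Now the right-hand partner, `C[C:9](C(=O)C(F)(F)F)=[CH2:1]`. C1 is a methylene end, double-bonded to C9, and C9 carries a methyl group and a trifluoroacetyl group.

Match the ends. On the right of the arrow, `CC(=O)[C@@H:6]1[CH2:1][C@@:9](C)(C(=O)C(F)(F)F)[O:7][N:3]1C` has C6 joined to C1 and O7 joined to C9, while N3 stays bonded to C6 and O7, so a five-membered ring closes through C6, N3, O7, C9 and C1. The acetyl group stays on C6, and the methyl and trifluoroacetyl groups stay on C9. Two bonds form, C6-C1 and O7-C9. C6-N3 drops to a single bond, and C1-C9 drops to a single bond. What the drawing leaves open is how these bonds change along the path, and that is what we will follow.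

Two conventions for the walk. What follows is electronic energy at B3LYP-D3(BJ)/def2-SVP in the gas phase, with each barrier counted from the complex of the two partners, wherever nothing else is named. By bond order is meant the Wiberg bond order in the IAO basis, by charge the IAO charge.

Keep your eye on C6-C1 and O7-C9. At 24% of the stretch of the path in which the bonds change, the electronic energy at B3LYP-D3(BJ)/def2-SVP in the gas phase is 9.3 kcal/mol above the complex of the two partners, with C6-C1 at 2.27 Å (bond order 0.24), O7-C9 at 2.47 Å (0.10).

Where does the transition state lie? The transition state comes at 39% of the stretch of the path in which the bonds change.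

How high is that saddle point? The calculation gives a barrier that comes to 12.1 kcal/mol in electronic energy above the complex of the two partners at B3LYP-D3(BJ)/def2-SVP in the gas phase. Beside it stands a barrier that comes to 15.3 kcal/mol in electronic energy above the complex of the two partners at ωB97M-V/def2-TZVP//B3LYP-D3(BJ)/def2-SVP in the gas phase.

How far have the two forming bonds come there? At the transition state the two forming bonds stand, on average, at 36% of their change in bond order; under 40% counts as early and over 60% as late, so it is early; the per cent of the stretch measures something else, the place on the way.

Do C6-C1 and O7-C9 change together, or one after the other? Along the path C6-C1 changes before O7-C9. C6-C1 is half changed at 39% of the stretch of the path in which the bonds change, and O7-C9 is half changed at 70% of that stretch. The path runs in one stage.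

Now look at O7-C9 again, alongside C6-C1. At 74% of the stretch of the path in which the bonds change, the electronic energy at B3LYP-D3(BJ)/def2-SVP in the gas phase is 5.8 kcal/mol above the complex of the two partners, with C6-C1 at 1.61 Å (bond order 0.87), O7-C9 at 1.94 Å (0.49).

From the point at 74% of that stretch the energy has 20.4 kcal/mol yet to fall to the minimum at the product end of the path. For the step as drawn, the calculation finds a reaction energy of -14.6 kcal/mol in electronic energy between the minima at the two ends of the path at B3LYP-D3(BJ)/def2-SVP in the gas phase.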